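`C[CH:9](/[CH:5]=[NH+:7]/[CH-:3]O)[CH3:2]`

C9 carries two methyl groups, one of them C2, and stands next to C5 in the reaction `C[CH:9](/[CH:5]=[NH+:7]/[CH-:3]O)[CH3:2]>>C/[CH:9]=[CH:5]\[NH:7][CH:3](O)[CH3:2]`. The bonds that change in this step: a carbon-carbon bond forms, a carbon-carbon bond breaks, a carbon-carbon single bond becomes a double bond and a carbon-nitrogen double bond becomes a single bond; the members of its class, steps that start from one molecule, drawn from a public data set and recomputed here, share this pattern. The class takes in which changing bonds share an atom and leaves out all else in a structure; in size the members go up to 9 non-hydrogen atoms.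

What does the reactant hold along its chain? C5 bears one hydrogen and is joined to N7 by a double bond. N7 bears one hydrogen and the formal positive charge. C3 bears a hydroxyl group, one hydrogen and the formal negative charge. The two formal charges stand on neighbouring atoms, and the molecule as a whole is neutral.

Which group changes its place? The methyl carbon C2 leaves C9 and ends up on C3: C2-C9 breaks and C3-C2 forms. C5 and N7 lie between C9 and C3, so the methyl group passes from one end of the four-atom chain C9, C5, N7, C3 to the other.

What is new in the product? C5-C9 rises to a double bond, and C9 now bears one methyl group and one hydrogen. N7 is a neutral amine nitrogen with one hydrogen. C3 is a saturated carbon bearing the hydroxyl group, the methyl group C2 and one hydrogen. Both formal charges are gone.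

Barriers from the minimum at the reactant end of the path, in electronic energy, in the gas phase, on geometries optimised at B3LYP-D3(BJ)/def2-SVP.

This step's barrier is 55.9 kcal/mol at B3LYP-D3(BJ)/def2-SVP and 55.1 kcal/mol at ωB97M-V/def2-TZVP: it moves by -0.8 kcal/mol. The class's own record, 38 steps computed alike: a median move of +0.7 kcal/mol, eight of ten from -3.6 kcal/mol to +3.0 kcal/mol: this step lies inside that span. A median move of +0.7 kcal/mol is less than the scatter around it: the allowance counts for more than the median; for a next step of this class computed alike, add the class's median to its barrier at B3LYP-D3(BJ)/def2-SVP and allow 4.3 kcal/mol either way for the barrier at ωB97M-V/def2-TZVP: eight of ten or more of the counted steps lay inside. Taken as it is, this step's barrier at B3LYP-D3(BJ)/def2-SVP misses the one at ωB97M-V/def2-TZVP by 0.8 kcal/mol; the sum with the median, 56.6 kcal/mol, is 1.5 kcal/mol off, within the allowance; here the barrier at B3LYP-D3(BJ)/def2-SVP taken as it is lies nearer than the sum. This step is itself among the 38 steps counted.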